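Step as drawn, for later me: `CN(C)C(=O)[C@H:9]1[CH2:3][C:8](=O)[O:5]1>>CN(C)C(=O)[CH:9]=[O:5].O=[C:8]=[CH2:3]`.

The step drawn here, read from left to right, is a [2+2] cycloreversion of a beta-lactone to a ketene and a carbonyl compound.

Groups first. C9 is the ring carbon with the substituent: it carries one hydrogen and the dimethylamide group, attached through the amide carbonyl carbon, and it is the stereocentre as drawn. That amide carbon, its oxygen, its nitrogen and the two methyl groups on the nitrogen carry no label, and none of their bonds changes in this step. Next to C9 in the ring sits C3, a methylene with two hydrogens and no substituent. C3 is bonded to C8, the ring carbonyl carbon, which bears its own doubly bonded oxygen outside the ring. O5 is the ring oxygen, bonded to C8 and to C9, so C8 and O5 make up the ester linkage of the lactone. Walking round the ring gives C9, C3, C8, O5 and back to C9: four ring atoms.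

Two ring bonds break, and they lie opposite each other in the ring: C3-C9 and O5-C8. The other two ring bonds stay in place, and each rises to a double bond: C3-C8 and C9-O5.

What is new on the right: the ring is gone and there are two molecules. In the carbonyl compound, C9 is an aldehyde carbon bearing its hydrogen, the dimethylamide group and a double bond to O5, and the stereocentre is gone. In the ketene, C3 is a methylene end double-bonded to C8, and C8 bears double bonds to C3 and to its oxygen.

B3LYP-D3(BJ)/def2-SVP, gas phase, for energies, geometries and harmonic frequencies alike; in this class one molecule passes through the saddle point, and both barriers count from the reactant at its lowest located minimum.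

Added here is the change in zero-point energy, the energy that a molecule's vibrations keep even at absolute zero.

This reaction's barrier: 55.5 kcal/mol in electronic energy, 52.4 kcal/mol with zero-point energy; the correction is -3.1 kcal/mol.

Over 166 counted reactions of the class: a median of -3.0 kcal/mol, -3.5 kcal/mol to -2.6 kcal/mol for four in five.

Taking 3.0 kcal/mol off the electronic barrier of each of these reactions gave the one with zero-point energy to within 0.5 kcal/mol in at least four cases in five: the margin to keep.

For this reaction the median correction gives 52.5 kcal/mol, the computed barrier 52.4 kcal/mol: a gap of 0.1 kcal/mol, inside the margin.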